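Start with the groups around the reacting atoms in the step as drawn: `C[CH2:1]CC(O)(O)[C:2](N)=[O:7]>>C[CH:1]1CC(O)(O)[C:2]1(N)[OH:7]`. In this step a carbon-carbon bond forms, a hydrogen-oxygen bond forms, a carbon-hydrogen bond breaks and a carbon-oxygen double bond becomes a single bond; the steps of its class, steps that start from one molecule, taken from two public data sets and computed anew, all share this pattern of bonds between the same elements. For the class it counts which bonds change and which of them share an atom, nothing else in the molecule; no member has more than 10 non-hydrogen atoms.

What is the reactant? It is an open chain of five carbons, with a primary amide at one end and a methyl group at the other. Which atoms react? C2 is the amide carbon: it carries the amino group and the doubly bonded O7, and its third neighbour is a carbon with two hydroxyl groups. That diol carbon is joined through a single methylene group to C1. And C1? It is a methylene carbon with the methyl group on it, and one of its two hydrogens is H1. How far apart are C1 and C2 along the chain? Two carbons lie between them, the diol carbon and the methylene carbon.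

Now read across the arrow. H1 is on C1 in the reactant and on O7 in the product: C1-H1 breaks and O7-H1 forms. C1-C2 forms, and C2-O7 drops to a single bond. What do you get? The product is a cyclobutane, a ring of four carbons closed by the new C1-C2 bond. C1 now bears the methyl group and one hydrogen, and C2 bears the amino group and the hydroxyl group O7-H1.

The two barriers told here count from the minimum at the reactant end of the path; in this class one molecule passes through the saddle point; all at B3LYP-D3(BJ)/def2-SVP, geometries and harmonic frequencies too, as an ideal gas at 298.15 K and 1 atm. Three terms lead from the electronic barrier to the free energy of activation: zero-point energy, thermal enthalpy, and minus the temperature times the entropy, each as a change. This step's barrier: 86.7 kcal/mol in electronic energy, 83.6 kcal/mol in free energy; the correction is -3.1 kcal/mol. The class is counted over 96 steps: their median correction is -2.3 kcal/mol, and four in five of them fall between -3.3 kcal/mol and -1.1 kcal/mol; the step told here lies inside that range. Taking 2.3 kcal/mol off the electronic barrier of each of these steps gave the one in free energy to within 1.2 kcal/mol in at least four cases in five: the margin to keep. Applied here the rule yields 84.4 kcal/mol, the calculation 83.6 kcal/mol; that leaves 0.8 kcal/mol, which is inside the margin.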